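Two groups frame the reacting atoms. In `C[Si](C)(C)[N:6]=[N+:1]=[N-:8]` a silicon with three methyl groups sits on N6, N1 is the central nitrogen with the formal positive charge, and N8 at the far end of the chain has no substituent and carries the formal negative charge. In `FC(F)(F)OC[C:9]#[CH:2]` the triple bond joins C9 and C2. C2 bears only a hydrogen, while C9 bears a methylene group linked through oxygen to a trifluoromethyl group; this trifluoromethoxymethyl arm is the one substituent of the alkyne. Each end of the azide chain can bond to either alkyne carbon, and two ways of joining the molecules exist. Each way closes a five-membered ring of N6, N1, N8, C9 and C2, and in each two bonds form.

The substituted carbon at terminal nitrogen path is drawn as `C[Si](C)(C)[N:6]=[N+:1]=[N-:8].FC(F)(F)OC[C:9]#[CH:2]>>C[Si](C)(C)[n:6]1[n:1][n:8][c:9](COC(F)(F)F)[cH:2]1`. Here N6-C2 and N8-C9 form: the silylated nitrogen bonds to the carbon with the hydrogen, and the arm comes to stand beside the bare N8. The substituted carbon at substituted nitrogen path is drawn as `C[Si](C)(C)[N:6]=[N+:1]=[N-:8].FC(F)(F)OC[C:9]#[CH:2]>>C[Si](C)(C)[n:6]1[n:1][n:8][cH:2][c:9]1COC(F)(F)F`. Here N6-C9 and N8-C2 form, and the silyl group and the arm end up on neighbouring ring atoms. In either product the silyl group stays on N6 and C2 keeps its hydrogen. The two products are isomers that differ in where the arm stands on the ring.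

The forecaster mistook N8 for the most nucleophilic terminus, which in an azide is the substituted nitrogen, here N6, and reasoned that C2 would be the more electrophilic and more accessible alkyne position. On that premise, the pairing of N8 with C2 should point to the path with C9 at N6. The forecaster argued that the same arrangement would push the arm on C9 into the space of the silyl group on N6. In the other orientation the silyl group would face only the hydrogen on C2. The forecaster judged that this contact would outweigh the supposed electronic bias. The forecaster expected that the substituted carbon at terminal nitrogen path would have the lower barrier.

Unless something else is named, barriers are counted from the separated molecules and given in electronic energy, in the gas phase, at ωB97M-V/def2-TZVP//B3LYP-D3(BJ)/def2-SVP. The blind forecast that the substituted carbon at terminal nitrogen path would have the lower barrier does not hold: the barrier in electronic energy above the separated molecules at ωB97M-V/def2-TZVP//B3LYP-D3(BJ)/def2-SVP in the gas phase on the substituted carbon at terminal nitrogen path, 19.0 kcal/mol, and that on the substituted carbon at substituted nitrogen path, 18.6 kcal/mol, are about the same. Set side by side, the barrier in electronic energy above the separated molecules at ωB97M-V/def2-TZVP//B3LYP-D3(BJ)/def2-SVP in the gas phase of the substituted carbon at substituted nitrogen path and that of the substituted carbon at terminal nitrogen path lie 0.4 kcal/mol apart, which counts as about the same. As to a ranking of the two, the substituted carbon at substituted nitrogen path and the substituted carbon at terminal nitrogen path lie too close to name a winner. For the overall change, the reaction energy in electronic energy between the separate, relaxed molecules of the two sides at ωB97M-V/def2-TZVP//B3LYP-D3(BJ)/def2-SVP in the gas phase on the substituted carbon at terminal nitrogen path, -70.3 kcal/mol, and that on the substituted carbon at substituted nitrogen path, -70.3 kcal/mol, are about the same.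

The next question is how the two saddle points are built, each with a ring of five reacting atoms. By bond order is meant the Wiberg bond order in the IAO basis, by charge the IAO charge, at B3LYP-D3(BJ)/def2-SVP. The transition state is early in both paths. Bond by bond, N6-C2 and N8-C9 are about equally far along at the transition state of the substituted carbon at terminal nitrogen path, and N8-C2 and N6-C9 are about equally far along at the transition state of the substituted carbon at substituted nitrogen path. The two paths are about the same in the mean share of their change in bond order that the two forming bonds have made, the charge on N6, the charge on N8 and the synchronicity, all at the transition state.

The two alkyne carbons remain to be compared. The terminal nitrogen path has a charge of -0.17 e on C2 at the transition state of the substituted carbon at terminal nitrogen path and a charge of -0.07 e on C9. The substituted nitrogen path has a charge of -0.20 e on C2 at the transition state of the substituted carbon at substituted nitrogen path and a charge of -0.05 e on C9.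

A second pair of barriers remains. The barrier in electronic energy above the separated molecules at B3LYP-D3(BJ)/def2-SVP in the gas phase on the substituted carbon at substituted nitrogen path, 11.6 kcal/mol, is lower than that on the substituted carbon at terminal nitrogen path, 13.6 kcal/mol.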